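Every atom keeps its partners on both sides of this step, and the start and the end share a single drawing. The neural network potential OrbMol v2 produced both energies and geometries.

I start with compound P, `[C@H]12[C@@H]([N:1]([C:4](=[O:2])[N:6]([CH2:3]C)[CH2:5]C)C(C31CCC3)=O)CCN2C([C@@H](NC(=O)OC(C)(C)C)C(C)C)=O`. Its C4 carries O2, N1 and N6. N6 holds a pair of ethyl groups, attached through C3 and C5. N1 sits in a lactam ring, and it also bonds to that ring's carbonyl carbon. The lactam is fused to a pyrrolidine ring and bears a spiro cyclobutane. The pyrrolidine nitrogen carries an acyl group with an isopropyl group and a tert-butyl carbamate.

Next I take compound Q, `[C@@H:7]1(C)CN(C[C@@H:10](C)[N:8]1[C:9](=[O:11])Nc1ccc([N+](=O)[O-])cc1)C(=O)c1oc2c(c1)cccc2`. Its C9 carries O11, N8 and a nitrogen bearing a nitrophenyl ring. N8 belongs to a piperazine ring, with C7 and C10 flanking it. Each of those carbons holds a methyl group. The far ring nitrogen carries a benzofuran carbonyl group.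

Then I turn to compound R, `c1cc(ccc1C(c1[nH]c2c(cc(c(c2)C(F)(F)F)F)n1)=C1C[CH2:13][N:14]([CH2:12]C1)[C:15](N(C)C)=[O:16])-c1cccc(c1)C#N`. Its C15 carries O16, a dimethylamino group and N14. N14 belongs to a piperidine ring, flanked by C12 and C13. The far ring carbon has an exocyclic double bond to a carbon holding a benzimidazole and a biphenyl unit. That benzimidazole bears fluorine and trifluoromethyl, and the biphenyl unit bears a nitrile.

Each shows a turn about the bond from carbon to nitrogen in a urea. How do the barriers rank?

I follow the diethylamino end over its top. C3 and C5 of compound P trade places: C3 is on the side of O2 before the turn, C5 after the turn. C4-N1 of compound P turns as well on the way. C4-N6 of compound P reads 1.41 Å at the saddle, against 1.35 Å before the turn and 1.35 Å after the turn. Energies are gas-phase electronic energy, counted from the first minimum. I read off a barrier of 15.2 kcal/mol for compound P. A single starting conformer stands behind each barrier. The second minimum of compound P sits 3.0 kcal/mol above the first.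

The piperazine is next. C7 and C10 of compound Q trade places: C7 is on the side of O11 before the turn, C10 after the turn. C9-N8 of compound Q moves from 1.40 Å through 1.43 Å at the saddle to 1.39 Å. I find a 4.2 kcal/mol barrier for compound Q. Counted from the start, the final form of compound Q is 1.7 kcal/mol higher.

The piperidine comes last. Before the turn C12 of compound R stands on the side of O16, and after the turn C13 does. C12 and C13 of compound R are alike in the drawing, so any gap between the ends comes from the shape of the rest. At the transition state C15-N14 of compound R comes to 1.43 Å; it is 1.38 Å before the turn and 1.40 Å after the turn. I land on a saddle point 9.3 kcal/mol above the start for compound R. The end of compound R lies 4.3 kcal/mol above the start. One way over the top was computed per molecule, and others may exist.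

I check where my energies come from. OrbMol v2 approximates ωB97M-V/def2-TZVPD. Now I line up the barriers. From the lowest barrier to the highest the order is compound Q, compound R, compound P. I keep a last note beside that order. The molecules differ in more than the groups beside the axis.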